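What can be said about this barrier before anything is computed for this molecule? Start with the drawings. One partner is `C/[CH:6]=[CH:1]/O`, a propenol whose carbon-carbon double bond runs from C6, which carries the methyl group, to C1, which carries the hydroxyl group. The other partner is `C[NH:8][CH:2]=O`, a formamide in which N8 holds a methyl group and a hydrogen and is tied to the formyl carbon C2. The product is `C[C@H:6]([C@@H:1](O)[CH:2]=O)[NH:8]C`.

Comparing the two sides atom by atom tells what has to happen. C2-C1 forms, so the formyl group ends up on the carbon that bears the hydroxyl group. N8-C6 forms, so the methylamino group ends up on the neighbouring carbon. N8-C2 breaks, and C1-C6 drops to a single bond. In plain words, the amide is split and its two parts are laid across the double bond. The reacting atoms C1, C2, N8 and C6 form a ring of four atoms at the transition state.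

Which earlier results can serve as a yardstick?

The members of the class share this much: C2-C1 and N8-C6 form, N8-C2 breaks, and C1-C6 changes its bond order, from two reactant molecules, in the RGD1 data set, computed anew at B3LYP-D3(BJ)/def2-SVP. Nothing else is shared by rule. The numbers of the class are counted over 47 of the reactions of this class from the RGD1 data set that we have computed anew, each with a path of our own that joins its two ends.

Before an energy is quoted, the convention: unless something else is named, an energy here is an electronic energy at ωB97M-V/def2-TZVP on geometries from B3LYP-D3(BJ)/def2-SVP in the gas phase, and a barrier is counted from the complex of the two partners. Over those reactions the count yields a median barrier of the class of 56.5 kcal/mol in electronic energy above the complex of the two partners. Toward the easy end of the spread stands a 10th-percentile barrier of the class of 45.6 kcal/mol.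

How close does such a yardstick come for the present pair? Here the class card's estimate of 56.4 kcal/mol for the barrier in electronic energy above the complex of the two partners at ωB97M-V/def2-TZVP//B3LYP-D3(BJ)/def2-SVP in the gas phase, made without this reaction, came out 3.4 kcal/mol too low. How good is this way of estimating over the whole set? The test yields a mean absolute error of 7.3 kcal/mol for the card's own estimate of the barrier in electronic energy (the median of the other members), each member left out in turn.

Now the reaction's own energies. The path through the four-atom ring has a barrier of 59.8 kcal/mol in electronic energy above the complex of the two partners at ωB97M-V/def2-TZVP//B3LYP-D3(BJ)/def2-SVP in the gas phase. From end to end the calculation finds a reaction energy of 4.6 kcal/mol in electronic energy between the minima at the two ends of the path at ωB97M-V/def2-TZVP//B3LYP-D3(BJ)/def2-SVP in the gas phase.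

What remains is the geometry of the saddle point. For the new carbon-carbon bond the set has a median C2-C1 length of 1.78 Å at the transition states of the class and a 10th-percentile C2-C1 length of 1.60 Å. For the amide bond that is given up it has a median N8-C2 length of 1.54 Å and a 90th-percentile N8-C2 length of 1.61 Å. How do the estimates for this reaction's three bonds stand against its own optimised saddle point? For the carbon-carbon bond, the class card's estimate of 1.78 Å for C2-C1 at the transition state, made without this reaction, came out 0.03 Å too short. For the new bond to nitrogen, the class card's estimate of 2.02 Å for N8-C6 at the transition state, made without this reaction, came out 0.10 Å too short. For the old bond to nitrogen, the class card's estimate of 1.54 Å for N8-C2 at the transition state, made without this reaction, came out exactly right. The optimised structure itself has 1.81 Å for C2-C1 and 2.12 Å for N8-C6 and 1.54 Å for N8-C2 at the transition state. Of the two bonds at nitrogen, N8-C2 at the transition state, 1.54 Å, is shorter than N8-C6, 2.12 Å.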